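In `Br[C:7]#[N+:9][O-:2].CCS(=O)(=O)[C:5]#[N:6]>>CCS(=O)(=O)[c:5]1[o:2][n:9][c:7](Br)[n:6]1`, the bonds that have to be made are C7-N6 and O2-C5, and the bonds to be cut back are the triple bonds C7-N9 and N6-C5, each of which ends as a double bond. The step drawn here, read from left to right, is a 1,3-dipolar cycloaddition of a nitrile oxide to a nitrile. The molecule on the left is bromonitrile oxide, a chain of four atoms: bromine on C7, C7 triply bonded to N9, and N9 singly bonded to O2. N9 carries a formal positive charge and O2 a formal negative charge. The partner is ethanesulfonyl cyanide: a sulfur atom bearing two doubly bonded oxygens and an ethyl group is attached to C5, and C5 is triply bonded to N6. The dipole supplies the three atoms C7, N9 and O2, and the nitrile supplies the two atoms C5 and N6. The ends of the dipole are C7 and O2: C7 bonds to N6, and O2 bonds to C5. N9-O2 is drawn as a single bond on both sides of the arrow. Bromine stays on C7 and the sulfonyl group stays on C5, and neither of these two bonds to carbon is among the bonds that change. At the saddle point, C7, N9, O2, C5 and N6 form a ring of five atoms. The product is an oxadiazole, a five-membered ring closed by the two new bonds and drawn free of formal charges. C7 now bears bromine, N9 and N6, and C5 bears the ethylsulfonyl group, O2 and N6. Barriers from the separated molecules, in electronic energy, in the gas phase, on geometries optimised at B3LYP-D3(BJ)/def2-SVP. This step's barrier is 9.9 kcal/mol at B3LYP/def2-SVP and 4.2 kcal/mol at B3LYP-D3(BJ)/def2-SVP: it moves by -5.7 kcal/mol. Among the 56 steps of its class computed alike the median move is -4.9 kcal/mol; between -5.7 kcal/mol and -4.2 kcal/mol lie eight of ten: this step lies at the lower edge of that span. In eight of ten or more of these steps the class's median, added to the barrier at B3LYP/def2-SVP, gave the barrier at B3LYP-D3(BJ)/def2-SVP to within 0.8 kcal/mol: on a next step of the class computed alike allow for that much. This step's own sum, 5.0 kcal/mol, misses its barrier at B3LYP-D3(BJ)/def2-SVP by 0.8 kcal/mol: within the allowance; with nothing added the two barriers lie 5.7 kcal/mol apart; this step is itself among the 56 steps counted.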